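`[CH2:2]=[N+:9]=[N-:6].CO[C:1](C)=[CH2:5]`

Notes to self, for later. The ring of five atoms in which the bonds change runs C2, N9, N6, C1, C5 and back to C2. Three of those atoms come from diazomethane, `[CH2:2]=[N+:9]=[N-:6]`, and two from the alkene `CO[C:1](C)=[CH2:5]`, an enol ether.

Diazomethane first. C2 carries two hydrogens and nothing else, and it is double-bonded to N9. N9 is the central nitrogen, with the formal plus charge, and it is double-bonded to N6, the terminal nitrogen, with the formal minus charge.

Now the alkene. C1 and C5 share the double bond. C5 is a bare methylene end with two hydrogens. C1 carries both substituents: a methyl group and a methoxy group, the latter attached through its oxygen. So every group on the alkene sits on C1, the carbon that ends up bonded to nitrogen.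

The step itself: two bonds form. C2-C5 forms between the diazo carbon and the methylene end of the alkene, and N6-C1 forms between the terminal nitrogen and the carbon with the methyl and methoxy groups. C2-N9 drops to a single bond, and C5-C1 drops to a single bond. N9-N6 is drawn as a double bond on both sides of the arrow.

The product is `CO[C@@:1]1(C)[CH2:5][CH2:2][N:9]=[N:6]1`, a pyrazoline with a ring of five atoms and no formal charges as drawn. Going round it: C1, then the two methylene carbons C5 and C2, then the doubly bonded nitrogens N9 and N6, and back to C1. The methyl and methoxy groups both remain on C1, which now has four different neighbours and is drawn with one defined configuration. Every atom of both reactants ends up in this product.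

55 reactions that we have computed ourselves make up a card of this reaction's class: each, as drawn, a 1,3-dipolar cycloaddition of a diazo compound to an alkene, each with a path that joins its two ends; all of them are computed here along the path that bonds the substituted carbon of the alkene to the nitrogen end of the dipole, pair a diazo compound with a 1,1-disubstituted alkene, and vary in the group on the diazo carbon and in the second group on the carbon that bears a methyl group. The level is ωB97M-V/def2-TZVP//B3LYP-D3(BJ)/def2-SVP in the gas phase, the energies are electronic, and a barrier counts from the separated molecules. The card's median barrier is 16.9 kcal/mol, and eight of ten of its barriers lie between 11.4 kcal/mol and 22.4 kcal/mol. As an estimate for a member left out, the median of the others has a mean absolute error of 3.8 kcal/mol; for 31% of the members it lies within two kcal/mol. Left out in its turn, this reaction is given 16.7 kcal/mol. The calculation gives a barrier of 23.6 kcal/mol. Among the card's barriers this one lies over the upper end of the span that holds eight of ten. The estimate missed by 6.9 kcal/mol, too low; that is larger than the card's mean error of 3.8 kcal/mol. At the saddle point, C2-C5 measures 2.11 Å to 2.24 Å in eight of ten of the card's reactions, 2.19 Å by the card's estimate and 2.21 Å in the calculation; N6-C1 measures 2.21 Å to 2.47 Å in eight of ten of the card's reactions, 2.32 Å by the card's estimate and 2.41 Å in the calculation. Judged by how far the bond changes have come, the transition state is early.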